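Two bonds form and two break in `C[CH2:4][OH:8].Fc1ccccc1[C:7](C1CC1)=[O:3]>>C[CH:4]=[O:8].Fc1ccccc1[C@@H:7](C1CC1)[OH:3]`: H4-C7 and H8-O3 form, H4-C4 and O8-H8 break. H4 passes from C4 to C7, and H8 passes from O8 to O3. As drawn, from left to right, this step is an uncatalysed transfer of two hydrogens from an alcohol to a carbonyl group.

In `C[CH2:4][OH:8]`, C4 carries a methyl group, H4 and the oxygen O8, and O8 carries H8. In `[O:3]=[C:7](c1ccccc1F)C1CC1`, the carbonyl carbon C7 is bonded to O3, to a three-membered carbon ring and to a benzene ring with a fluorine beside the point of attachment. In the same step C4-O8 rises to a double bond and C7-O3 drops to a single bond. That leaves `C[CH:4]=[O:8]` on one side and `[OH:3][C@@H:7](c1ccccc1F)C1CC1` on the other, where C7 bears the former H4, O3 and both rings.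

The saddle point and the minima on both sides were optimised at B3LYP-D3(BJ)/def2-SVP in gas phase. Every other level here is a single point on those structures. How high is the barrier at the geometry's own level, and what reaction energy comes with it? And what number does each other level give for the same two quantities?

Unless something else is named, an energy here is an electronic energy at B3LYP-D3(BJ)/def2-SVP in the gas phase and a barrier is counted from the separated molecules. The geometry's own level gives the step a barrier of 19.8 kcal/mol at B3LYP-D3(BJ)/def2-SVP in the gas phase, in electronic energy, above the separated molecules. Its two sides are separated by a reaction energy of 6.1 kcal/mol at B3LYP-D3(BJ)/def2-SVP in the gas phase, in electronic energy, between the separate, relaxed molecules of the two sides.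

What happens with the basis set kept? The structures stay as they were, and the energies are taken anew. The step now has a barrier of 27.0 kcal/mol at B3LYP/def2-SVP//B3LYP-D3(BJ)/def2-SVP in the gas phase, in electronic energy, above the separated molecules. With it comes a reaction energy of 7.1 kcal/mol at B3LYP/def2-SVP//B3LYP-D3(BJ)/def2-SVP in the gas phase, in electronic energy, between the separate, relaxed molecules of the two sides. Set against B3LYP-D3(BJ)/def2-SVP, B3LYP/def2-SVP//B3LYP-D3(BJ)/def2-SVP raises the barrier, counted from the separated molecules, by 7.2 kcal/mol; both barriers are in electronic energy in the gas phase.

Now the basis set is the thing that is new, while the functional and the dispersion term of the geometry's own level stay. What does this combination assign to the same saddle point? The answer is a barrier of 23.8 kcal/mol at B3LYP-D3(BJ)/6-31G(d)//B3LYP-D3(BJ)/def2-SVP in the gas phase, in electronic energy, above the separated molecules. The two sides come out with a reaction energy of 7.5 kcal/mol at B3LYP-D3(BJ)/6-31G(d)//B3LYP-D3(BJ)/def2-SVP in the gas phase, in electronic energy, between the separate, relaxed molecules of the two sides. Set against B3LYP-D3(BJ)/def2-SVP, B3LYP-D3(BJ)/6-31G(d)//B3LYP-D3(BJ)/def2-SVP raises the barrier, counted from the separated molecules, by 4.0 kcal/mol; both barriers are in electronic energy in the gas phase.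

One level remains, and it departs from the geometry's own in both functional and basis set. What are its two numbers for this step? The saddle point stands at a barrier of 27.4 kcal/mol at ωB97X-D/def2-TZVP//B3LYP-D3(BJ)/def2-SVP in the gas phase, in electronic energy, above the separated molecules. The two sides stand apart by a reaction energy of 4.5 kcal/mol at ωB97X-D/def2-TZVP//B3LYP-D3(BJ)/def2-SVP in the gas phase, in electronic energy, between the separate, relaxed molecules of the two sides. Set against B3LYP-D3(BJ)/def2-SVP, ωB97X-D/def2-TZVP//B3LYP-D3(BJ)/def2-SVP raises the barrier, counted from the separated molecules, by 7.6 kcal/mol; both barriers are in electronic energy in the gas phase.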